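`[BH3-:1][NH3+:6].C[C@H](c1ccc(F)cc1)[CH:7]=[O:4]`

On the left of the drawing stand two molecules. One of them has B1 and N6 bonded to one another; B1 carries three hydrogens and a formal negative charge, and N6 carries three hydrogens and a formal positive charge. Among these hydrogens, H1 sits on B1 and H6 sits on N6. In the other molecule, C7 is doubly bonded to O4 and carries one hydrogen of its own. Next to C7 stands a carbon that bears a methyl group, a hydrogen and a fluorinated phenyl ring. This carbon is a stereocentre, and it takes no part in the bond changes as drawn. O4 has no other neighbour.

The reaction as drawn is `[BH3-:1][NH3+:6].C[C@H](c1ccc(F)cc1)[CH:7]=[O:4]>>[BH2:1][NH2:6].C[C@H](c1ccc(F)cc1)[CH2:7][OH:4]`. The step drawn here, read from left to right, is a transfer of two hydrogens from an amine borane to a carbonyl group.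

Reading the two sides against each other, two bonds form, H6-O4 and H1-C7, and two break, H6-N6 and B1-H1. H1 goes from B1 to C7, H6 goes from N6 to O4, and C7-O4 drops to a single bond. The remaining hydrogens on B1 and N6 keep their places in the drawing. What the drawing leaves open is where on the path the saddle point lies, how high it stands, and how the four bonds move against one another.

From here the discussion follows the path. What follows is electronic energy at B3LYP-D3(BJ)/def2-SVP in the gas phase wherever nothing else is named, with each barrier counted from the complex of the two partners. The bond orders are of Wiberg's kind, in the IAO basis. The atoms to look at are H6 and H1, and with them the atoms they leave and reach. 25% into the stretch of the path in which the bonds change, the electronic energy at B3LYP-D3(BJ)/def2-SVP in the gas phase stands at 5.2 kcal/mol above the complex of the two partners; H6-O4 is 1.61 Å long (bond order 0.13), H1-C7 is 1.72 Å long (0.16), H6-N6 is 1.05 Å long (0.77), B1-H1 is 1.25 Å long (0.78).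

Where does the transition state lie? The transition state comes at 45% of the stretch of the path in which the bonds change. And how high does it stand? The computed profile has a barrier of 8.4 kcal/mol in electronic energy above the complex of the two partners at B3LYP-D3(BJ)/def2-SVP in the gas phase. Beside it stands a barrier of 12.2 kcal/mol in electronic energy above the complex of the two partners at ωB97M-V/def2-TZVP//B3LYP-D3(BJ)/def2-SVP in the gas phase. How far have the bond changes come at that point? Judged by how far the bond changes have come at the transition state, 39% on average (under 40% early, over 60% late), the transition state is early; the per cent of the stretch says where it lies on the way, which is another measure.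

Turning to H6, do H6-O4 and H6-N6 change together or one after the other? Along the path H6-O4 and H6-N6 change together. In the calculation, H6-O4 is half changed at 52% of the stretch of the path in which the bonds change, and H6-N6 is half changed at 52% of that stretch. Along the path the bonds change in one stage.

The bond to look at next is B1-H1, with H1-C7 beside it. 50% into the stretch of the path in which the bonds change, the electronic energy at B3LYP-D3(BJ)/def2-SVP in the gas phase stands at 7.7 kcal/mol above the complex of the two partners; H6-O4 is 1.28 Å long (bond order 0.38), H1-C7 is 1.29 Å long (0.54), H6-N6 is 1.22 Å long (0.51), B1-H1 is 1.44 Å long (0.39). The point at 50% of that stretch is not the path's end: its energy stands 26.2 kcal/mol above the minimum at the product end of the path. For the step as a whole the calculation gives a reaction energy in electronic energy between the minima at the two ends of the path at B3LYP-D3(BJ)/def2-SVP in the gas phase that comes to -18.5 kcal/mol.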